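What bonds change in this step, and how high is its barrier in the calculation: `[N-:8]=[N+:9]=[O:2].CC/[CH:3]=[CH:5]/C>>CC[C@@H:3]1[N:8]=[N:9][O:2][C@H:5]1C`?

Start with the alkene, where C3 and C5 are joined by a trans double bond: C3 carries an ethyl group and one hydrogen, C5 a methyl group and one hydrogen. The step drawn here, read from left to right, is a 1,3-dipolar cycloaddition of nitrous oxide to an alkene.

The other molecule, nitrous oxide, is an open chain of three atoms: N8, formally negative, is double-bonded to N9, formally positive, and N9 is double-bonded to O2. Two bonds form, N8-C3 and O2-C5. C5-C3 drops to a single bond, and O2-N9 drops to a single bond. The product holds a new ring of five atoms and carries no formal charge; C3 now bears N8 and C5 bears O2.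

On geometries from B3LYP-D3(BJ)/def2-SVP throughout: electronic energies in the gas phase, with barriers from the separated molecules. Between B3LYP-D3(BJ)/def2-SVP and B3LYP-D3(BJ)/def2-TZVP this step's barrier moves by +3.1 kcal/mol: from 22.6 kcal/mol to 25.7 kcal/mol. Among the 284 steps of its class computed alike the median move is +3.4 kcal/mol; between +3.0 kcal/mol and +4.0 kcal/mol lie eight of ten: this step lies inside that span. Take the barrier at B3LYP-D3(BJ)/def2-SVP of a next step computed alike and add the median of its class; the barrier at B3LYP-D3(BJ)/def2-TZVP should lie within 0.6 kcal/mol of that: eight of ten or more of the counted steps lay inside. Before anything is added, this step's two barriers stand 3.1 kcal/mol apart; after the median is added the sum, 26.0 kcal/mol, stands 0.3 kcal/mol away, within the allowance. This step belongs to the 284 steps counted.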